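`C[Se@:5](=[O:8])[C:1]1(CC#N)CCCCC[CH2:9]1`

Two substituents share C1 of the seven-membered carbocycle in `C[Se@:5](=[O:8])[C:1]1(CC#N)CCCCC[CH2:9]1>>C[Se:5][OH:8].N#CC[C:1]1=[CH:9]CCCCC1`: a cyanomethyl group and the selenium atom Se5, which also carries a methyl group and the doubly bonded oxygen O8. The step drawn here, read from left to right, is a selenoxide syn elimination. C9, a ring methylene carbon directly bonded to C1, supplies H9, one of its two hydrogens. Se5 is drawn as a stereocentre in the reactant, and no atom in the drawn structures carries a formal charge. One bond forms and two break. H9 passes from C9 to O8: H9-C9 breaks and the new bond H9-O8 forms. C1-Se5 breaks, detaching the selenium atom from the ring. Se5-O8 drops to a single bond, and C9-C1 rises to a double bond. At the saddle point the reacting atoms C1, Se5, O8, H9 and C9 form a ring of five atoms. The products are two neutral molecules: `C[Se:5][OH:8]`, in which Se5 bears the methyl group and a hydroxyl group made up of O8 and the former H9, and `N#CC[C:1]1=[CH:9]CCCCC1`, a cycloheptene with the cyanomethyl group on the alkene carbon C1. One level serves throughout, B3LYP-D3(BJ)/def2-SVP, and the energies are electronic; as its zero a barrier has the reactant at its lowest located minimum; no structure was relaxed in a solvent model: each such model acts on the gas-phase geometries as they are. This step's barrier is 15.3 kcal/mol in a conductor-like polarizable continuum model of acetonitrile and 15.1 kcal/mol in the SMD (solvation model based on density) continuum model of acetonitrile; the shift with the change of model is -0.2 kcal/mol. In the class as counted, 148 steps, the same change of model shifts the barrier by -0.4 kcal/mol in the median, and by -0.7 kcal/mol to -0.1 kcal/mol in eight of ten; this step belongs to those counted and lies within that span. With a further step of the class in view, take 0.4 kcal/mol off its barrier in the conductor-like model of acetonitrile to estimate the one in the SMD model of acetonitrile, the margin being 0.3 kcal/mol, the span's greatest distance from the median; the margin is on the shift alone, not on how true either model is; more than half of the median shift is margin here (0.3 kcal/mol of 0.4 kcal/mol): the direction carries to a further step, the size much less so. Worked through for this step, 15.3 kcal/mol less 0.4 kcal/mol equals 14.9 kcal/mol; computed in the SMD model of acetonitrile, the barrier is 15.1 kcal/mol; the gap, 0.2 kcal/mol, lies inside the margin; with nothing taken off the gap would be the same, 0.2 kcal/mol. On the same geometries the more reliable ωB97M-V/def2-TZVP puts this step's gas-phase barrier 7.7 kcal/mol higher than B3LYP-D3(BJ)/def2-SVP does.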